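For `c1cc(ccc1)CNc1c([N+]([O-])=O)[c:5]c(cc1)OC[CH:3]=[CH2:1]>>N(Cc1ccccc1)c1c([N+]([O-])=O)[c:5]2c(cc1)OC[CH:3][CH2:1]2`, what is the barrier, and how long is the forming bond at the transition state?

Look first at the drawing. C5 is the aryl carbon with the unpaired electron. One of its ring neighbours bears the nitro group, and the other bears the allyloxy oxygen. The benzylamino group sits on the ring carbon next to the nitro-bearing one. C1 is the terminal alkene carbon of the allyl group, and C3 is its inner alkene carbon. In kind, the step is a six-membered ring closure by an aryl radical on an allyl group. The new bond is C1-C5, and C1-C3 becomes single. In the product, C3 carries the unpaired electron.

The forecaster reasoned that aryl radicals are very reactive, and that trading a weak pi bond for a strong carbon-carbon bond should release much energy. It pictured an early transition state with a long forming bond. The forecaster thought the short tether would make the approach to C1 costly. The nitro group should help slightly by making the radical more electrophilic. The forecaster also reasoned that the barrier would include the cost of bringing the allyl chain round to the radical centre.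

Now the transition state. The computed structure shows C1-C5 measuring 2.33 Å at the saddle point, beside C1-C3 at 1.34 Å at the saddle point. On the forming bond: the forecast of 2.30 Å for C1-C5 ended up 0.03 Å too short. The reactant has C1-C3 of length 1.32 Å in the path's first minimum. The product has C1-C5 measuring 1.51 Å at the path's end, with C1-C3 of length 1.48 Å at the product end.

What about the energy? Here gas-phase electronic energy is meant, measured from the path's first minimum. The origin of both geometries and energies is OrbMol v2, a neural network potential. The step has a barrier that comes to 5.3 kcal/mol. The blind forecast of 7.5 kcal/mol for the barrier came out 2.2 kcal/mol too high. For the balance of the whole step, the computation returns a reaction energy that comes to -36.5 kcal/mol between the minima at either end. The path began from a single initial conformer. The potential was trained to match ωB97M-V with def2-TZVPD.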